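The reaction as drawn is `CC(=O)[N-:5][N+:9](C)=[CH2:6].C/[CH:8]=[CH:1]\C=O>>CC(=O)[N:5]1[N:9](C)[CH2:6][C@@H:8](C)[C@H:1]1C=O`. In the left-hand molecule an acetyl group sits on N5, which carries the negative formal charge. Its neighbour N9 carries a methyl group and the positive formal charge, and the methylene end C6 is doubly bonded to N9. In the alkene, C8 bears a methyl group and C1 bears a formyl group. Two bonds form, C6-C8 and N5-C1. C6-N9 drops to a single bond, and C8-C1 drops to a single bond. The product `CC(=O)[N:5]1[C@H:1](C=O)[C@H:8](C)[CH2:6][N:9]1C` is built on a five-membered ring that holds both nitrogen atoms as neighbours. N5, with its acetyl group, is thus bonded to C1, with its formyl group, and C6 is bonded to C8, with its methyl group.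

The step drawn here, read from left to right, is a 1,3-dipolar cycloaddition of an azomethine imine to an alkene. The transition state on this path is exo, with the formyl group s-cis to the reacting C8-C1 double bond.

How high is the barrier of this step? From which starting point is that height counted, and what becomes of it when the same geometries are taken to other levels?

For the discussion that follows, here the level is ωB97M-V/def2-TZVP//B3LYP-D3(BJ)/def2-SVP in the gas phase, energies are told in electronic energy and a barrier is measured from the separated molecules, save where something else is named. The calculation finds a 10.6 kcal/mol barrier at ωB97M-V/def2-TZVP//B3LYP-D3(BJ)/def2-SVP in the gas phase, in electronic energy, above the separated molecules.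

Two partners offer a second starting point, the complex they form, which is the minimum at the reactant end of the path. The same saddle point carries a 14.5 kcal/mol barrier at ωB97M-V/def2-TZVP//B3LYP-D3(BJ)/def2-SVP in the gas phase, in electronic energy, above the complex of the two partners.

The distance between the two zeros can also be read at the level on which the geometries were optimised. There, counted from the complex of the two partners the barrier in electronic energy at B3LYP-D3(BJ)/def2-SVP in the gas phase is 5.7 kcal/mol higher than counted from the separated molecules. The depth of the complex is no sharp number here: in a double-zeta basis close partners borrow each other's basis functions, and that lowers both the complex and the transition state by a few kcal/mol against the separated molecules.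

The remaining question concerns the level of theory, with the structures held fixed and the separated molecules kept as the zero. What does each level make of the one saddle point? In the calculation, on the geometries optimised at B3LYP-D3(BJ)/def2-SVP, the saddle point's and those of the minima on both sides, the barrier in electronic energy above the separated molecules in the gas phase comes to 4.2 kcal/mol at B3LYP-D3(BJ)/def2-SVP, 8.2 kcal/mol at B3LYP-D3(BJ)/def2-TZVP, 6.2 kcal/mol at PBE0-D3(BJ)/def2-TZVP and 10.6 kcal/mol at ωB97M-V/def2-TZVP.

How large are the shifts between these values? For one pair, going from B3LYP-D3(BJ)/def2-SVP to B3LYP-D3(BJ)/def2-TZVP//B3LYP-D3(BJ)/def2-SVP, in electronic energy in the gas phase, raises the barrier, counted from the separated molecules, by 4.0 kcal/mol. For a second pair, going from B3LYP-D3(BJ)/def2-SVP to PBE0-D3(BJ)/def2-TZVP//B3LYP-D3(BJ)/def2-SVP, in electronic energy in the gas phase, raises the barrier, counted from the separated molecules, by 2.0 kcal/mol.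

What remains is where the step leads. The step ends with a reaction energy of -37.6 kcal/mol at ωB97M-V/def2-TZVP//B3LYP-D3(BJ)/def2-SVP in the gas phase, in electronic energy, between the minima at the two ends of the path. The step also shows a reaction energy of -31.6 kcal/mol at B3LYP-D3(BJ)/def2-SVP in the gas phase, in electronic energy, between the minima at the two ends of the path.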